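Question: what happens along the path of the step `OC[C:7](/[CH:6]=[CH:8]/COC[CH:1]=[CH2:9])=[CH2:4]>>OC[C:7]1=[CH:6][C@H:8]2COC[C@H:1]2[CH2:9][CH2:4]1`, and how high is its barrier?

C7 carries a hydroxymethyl group and stands between C4, a methylene end, and C6. C6 is double-bonded to C8. C8 carries a chain that runs through a methylene group, an oxygen and a second methylene group to C1. C1 and C9 make up the vinyl group at the end of that chain. The bonds C8-C1 and C4-C9 form. C6-C7 rises to a double bond, while C8-C6, C7-C4 and C1-C9 each drop to a single bond. The product as drawn, `OCC1=C[C@H]2COC[C@H]2CC1`, has a six-membered carbon ring fused to a five-membered ring that holds the oxygen.

As drawn, from left to right, this step is an intramolecular Diels-Alder reaction.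

The forecaster expected a single transition state in which both new bonds develop at once. The forecaster reasoned that the short tether would pull C1 close to C8, so that C8-C1 would change before C4-C9. The forecaster argued that C9, a terminal carbon, would lie farther away and have more freedom. The forecaster reasoned that the transition state should be early, since the step should be strongly exothermic. For the barrier, an unactivated terminal alkene should add only slowly to a simple diene. The tether should reduce that cost.

Now the path itself. The level is B3LYP-D3(BJ)/def2-SVP in the gas phase, the energies are given in electronic energy and a barrier is counted from the minimum at the reactant end of the path, unless something else is named. The charges are IAO charges and the bond orders are of Wiberg's kind, in the IAO basis.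

Look at C8-C1 and C4-C9: at 1% of the stretch of the path in which the bonds change, the electronic energy at B3LYP-D3(BJ)/def2-SVP in the gas phase is 7.7 kcal/mol above the minimum at the reactant end of the path, with C8-C1 at 2.68 Å (bond order 0.05), C4-C9 at 2.71 Å (0.06).

Where does the transition state lie? The transition state lies at 43% of the stretch of the path in which the bonds change.

How high is the barrier? The calculation gives a barrier of 22.5 kcal/mol at ωB97M-V/def2-TZVP//B3LYP-D3(BJ)/def2-SVP in the gas phase, in electronic energy, above the minimum at the reactant end of the path. The path itself has a barrier of 17.3 kcal/mol at B3LYP-D3(BJ)/def2-SVP in the gas phase, in electronic energy, above the minimum at the reactant end of the path. The blind forecast of 24.0 kcal/mol for the barrier in electronic energy above the minimum at the reactant end of the path at B3LYP-D3(BJ)/def2-SVP in the gas phase lies 6.7 kcal/mol over the calculated value.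

On the position of the saddle point, the blind forecast that the transition state would be early holds: judged by how far the bond changes have come at the transition state, 34% on average (under 40% early, over 60% late), the transition state is early; the per cent of the stretch says where it lies on the way, which is another measure.

C8-C1 reaches half of its change at 56% of the stretch of the path in which the bonds change, and C4-C9 reaches half of its change at 50% of that stretch. As for the sequence, the blind forecast that C8-C1 would change before C4-C9 along the path has the numbers leaning against it: they put C4-C9 ahead, though not by enough on every measure for a firm call.

Now C8-C1 and C4-C9 once more: at 50% of the stretch of the path in which the bonds change, the electronic energy at B3LYP-D3(BJ)/def2-SVP in the gas phase is 16.5 kcal/mol above the minimum at the reactant end of the path, with C8-C1 at 2.24 Å (bond order 0.39), C4-C9 at 2.13 Å (0.50).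

At 50% of that stretch the path is not yet at its end: the energy there lies 58.1 kcal/mol above the minimum at the product end of the path. The whole step carries a reaction energy of -41.6 kcal/mol at B3LYP-D3(BJ)/def2-SVP in the gas phase, in electronic energy, between the minima at the two ends of the path.

The blind forecast that the path would run in one stage holds: the path runs in one stage.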